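`[H]/N=C(\[N:7]=[CH2:9])[N:2](O)[C:1](=C)C`

Question: for the shift of the isopropenyl carbon C1 from N2 to N7, what could be foretold from the structures alone, and what does the calculation give for the geometry, the barrier and the position of the transition state?

The forecaster saw the drawn reactant and product, the list of bonds that change, the level of theory and the medium. It saw no energy, no distance and no bond order. The reactant is `[H]/N=C(\[N:7]=[CH2:9])[N:2](O)[C:1](=C)C`. Here C1, the substituted carbon of the isopropenyl group, is bonded to N2, which also carries the hydroxyl group. N7 is doubly bonded to the methylene carbon C9, and both nitrogens are attached to the same central carbon, which bears the imino group as well. The product is `[H]/N=C([N:7]([CH2-:9])[C:1](=C)C)/[N:2]=[O+]\[H]`. In it C1 stands on N7, the methylene carbon is drawn with a negative formal charge, and the oxygen on N2 is drawn with a positive one. As drawn, N2-C1 breaks and C1-N7 forms.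

The forecaster pictured C1 passing over the central carbon in a four-centred arrangement. It reasoned that the product, with its separated charges, should lie well above the neutral reactant in the gas phase. The forecaster thought that the carbanion at the methylene would be poorly stabilised. It reasoned further that the isopropenyl group would do little to help a migrating centre. In the forecaster's view nothing on the reacting atoms would reduce the cost. The barrier was therefore expected to be high, made up of the cost of building the charged product and the cost of the four-centred geometry. From the expected height of the product the forecaster inferred that the transition state should look like the product. The new bond was expected to be already fairly short, and the old bond was expected to be stretched somewhat beyond it.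

Now the computed path, beginning with the geometry. The breaking bond starts from an N2-C1 distance of 1.41 Å at the reactant end of the path. The optimised saddle point has an N2-C1 distance of 1.94 Å at the transition state. On that distance, the forecast of 2.05 Å for N2-C1 came out 0.11 Å too long, which counts as a hit. The other contact of the migrating carbon shows a C1-N7 distance of 1.77 Å, on its way to a C1-N7 distance of 1.46 Å at the product end of the path. The blind forecast of 1.95 Å for C1-N7 at the transition state came out 0.18 Å too long. Setting the two contacts side by side, C1-N7 at the transition state, 1.77 Å, is shorter than N2-C1, 1.94 Å.

The next question is how the bonding is shared out at that point. A word on definitions: the bond orders are of Wiberg's kind, in the IAO basis and the charges are IAO charges, at B3LYP-D3(BJ)/def2-SVP. The migrating carbon keeps a bond order of 0.42 for N2-C1 at the transition state and has a bond order of 0.57 for C1-N7. The bond from N7 to the methylene carbon stands at a bond order of 1.72 for C9-N7. As for the sequence, N2-C1 and C1-N7 are about equally far along at the transition state, and the analysis assigns a synchronicity of 0.99 at the transition state. The charges can be followed atom by atom. The path begins with C1 with a charge of 0.11 e at the reactant end of the path and reaches C1 with a charge of 0.18 e at the transition state. The nitrogen that gives up the group begins as N2 with a charge of 0.05 e at the reactant end of the path and becomes N2 with a charge of -0.10 e at the transition state. The nitrogen that receives it begins as N7 with a charge of -0.25 e at the reactant end of the path and becomes N7 with a charge of -0.09 e at the transition state.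

Then the energies, for which a convention is needed: barriers are counted from the minimum at the reactant end of the path; unless something else is named they are given in electronic energy, in the gas phase, at ωB97M-V/def2-TZVP//B3LYP-D3(BJ)/def2-SVP. The product side is reached with a reaction energy in electronic energy between the minima at the two ends of the path at ωB97M-V/def2-TZVP//B3LYP-D3(BJ)/def2-SVP in the gas phase that comes to 35.2 kcal/mol. For the height of the saddle point, on the geometries optimised at B3LYP-D3(BJ)/def2-SVP, the saddle point's and those of the minima on both sides, the barrier in electronic energy above the minimum at the reactant end of the path in the gas phase comes to 64.4 kcal/mol at B3LYP-D3(BJ)/def2-SVP, 68.4 kcal/mol at M06-2X/def2-TZVP and 67.6 kcal/mol at ωB97M-V/def2-TZVP. Against the last of these values, the blind forecast of 55.0 kcal/mol for the barrier in electronic energy above the minimum at the reactant end of the path at ωB97M-V/def2-TZVP//B3LYP-D3(BJ)/def2-SVP in the gas phase came out 12.6 kcal/mol too low.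

What remains is the place of the saddle point along the path. Measured by bond orders, on average the two forming and breaking bonds stand at 61% of their change in bond order at the transition state. Regarding that place, the blind forecast that the transition state would be late holds: the transition state is late.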